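`C/[C:3](=[N:2]\O)[CH2:6][CH3:8]`

Question: what does replacing the methyl group on C3 by an amino group do to the shift of a methyl group from carbon to nitrogen in an oxime?

Both reactions share one skeleton. C3 is doubly bonded to N2, N2 carries a hydroxyl group, and C3 carries an ethyl group made of the methylene C6 and the methyl C8. Both share one set of changes as well. C8-N2 forms and C6-C8 breaks. C6-C3 rises to a double bond, and C3-N2 drops to a single bond. At the saddle point the reacting atoms N2, C3, C6 and C8 form a ring of four atoms. The methyl member is `C/[C:3](=[N:2]\O)[CH2:6][CH3:8]>>C[C:3]([N:2](O)[CH3:8])=[CH2:6]` and the amino member is `N/[C:3](=[N:2]\O)[CH2:6][CH3:8]>>N[C:3]([N:2](O)[CH3:8])=[CH2:6]`.

The one difference is the remaining group on C3. C3 takes part in neither the forming nor the breaking bond. It is bonded to N2, which receives C8, and to C6, which gives C8 up, and both of its own bonds in the ring change their order. Three questions are open. How high is the barrier in each member? How far have C8-N2 and C6-C8 changed at each saddle point? What does the product side come to in energy?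

On the energies, unless something else is named, an energy here is an electronic energy at B3LYP-D3/TZVP in the gas phase, and a barrier is counted from the reactant as the data set optimised it on its own. The energies are the RGD1 data set's own, at B3LYP-D3/TZVP; the set assigned each saddle point to its reaction with a trained classifier and reports no path followed from any of them at a DFT level; bond orders and charges are ours, at B3LYP-D3(BJ)/def2-SVP on the data set's geometries. For the barrier the calculation finds that from the methyl member to the amino member the barrier in electronic energy at B3LYP-D3/TZVP in the gas phase (above the reactant as the data set optimised it on its own) goes up by 1.1 kcal/mol, from 91.5 kcal/mol to 92.6 kcal/mol.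

Now the saddle points; by bond order is meant the Wiberg bond order in the IAO basis, at B3LYP-D3(BJ)/def2-SVP on the data set's geometries. The varied group stands next to N2. The bond to ask about is C8-N2, then C6-C8. On these bonds, the two members are about the same in the mean share of their change in bond order that the two forming and breaking bonds have made, the share of its change in bond order that C8-N2 has made, the share of its change in bond order that C6-C8 has made and the synchronicity, all at the transition state. On the position between the two sides, the transition state is central in both members.

What remains is the product side, where the varied group sits on a carbon of the new carbon-carbon double bond: the reaction energy in electronic energy at B3LYP-D3/TZVP in the gas phase (between the molecules of the two sides, each as the data set optimised it on its own) for the methyl member, 18.4 kcal/mol, is lower than that for the amino member, 24.1 kcal/mol.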